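Start with what sits on the reacting atoms of `CS[c:5]1o[cH:7][cH:8][cH:4]1`. C5 carries the methylthio group and is bonded to the ring oxygen. C7, on the other side of that oxygen, carries a hydrogen. C4 and C8 lie between them in the ring. In `N#Cc1cccc([CH:1]=[O:9])c1` the aldehyde carbon C1 carries a hydrogen and the aryl ring with its cyano group, and it is double-bonded to O9.

Which ends can meet? Two new bonds form on every path, and C1 and O9 can attach to C5 and C7 in two ways. The ortho paths join C5 to C1 and C7 to O9, as in `CS[c:5]1o[cH:7][cH:8][cH:4]1.N#Cc1cccc([CH:1]=[O:9])c1>>CS[C@@:5]12O[C@@H:7]([CH:8]=[CH:4]1)[O:9][C@@H:1]2c1cccc(C#N)c1`. The meta paths join C7 to C1 and C5 to O9, as in `CS[c:5]1o[cH:7][cH:8][cH:4]1.N#Cc1cccc([CH:1]=[O:9])c1>>CS[C@:5]12O[C@H:7]([CH:8]=[CH:4]1)[C@@H:1](c1cccc(C#N)c1)[O:9]2`. In both ways C4-C8 rises to a double bond, C5-C4 and C8-C7 each drop to a single bond, and C1-O9 drops to a single bond. Each way comes as an exo and an endo path, which form the same bonds and differ in the drawn configuration at C1. That makes four paths.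

What would one expect from the structures alone? The forecaster reasoned that the sulfur should raise the occupied orbital of the furan ring and that the cyano-bearing aryl ring should lower the empty orbital of the carbonyl. It reasoned that the occupied orbital would be concentrated on C7 and that the empty orbital would be concentrated on C1. The forecaster argued that the meta paths would pair exactly these atoms and that the sulfur lone pairs would support the positive character at C5. It thought that the ortho pairing of C5 with C1 would be mismatched and would leave O9 on a terminus with nothing from the sulfur. The forecaster judged that both meta paths would have barriers below both ortho paths. The forecaster reasoned that the aryl ring would offer small orbital benefit beneath the furan ring and would do better clear of it. The forecaster thought that the exo path would have the lower barrier within each regiochemistry. The forecaster expected that the endo ortho path would come last of the four.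

Unless something else is named, barriers are counted from the separated molecules and given in electronic energy, in the gas phase, at ωB97M-V/def2-TZVP//B3LYP-D3(BJ)/def2-SVP. On the sequence of the four barriers, the blind forecast that the barriers would rise in the order the exo meta path, the endo meta path, the exo ortho path and the endo ortho path does not hold: in rising order of the barrier in electronic energy above the separated molecules at ωB97M-V/def2-TZVP//B3LYP-D3(BJ)/def2-SVP in the gas phase: the endo meta path, 19.3 kcal/mol; the exo meta path, 20.9 kcal/mol; the endo ortho path, 22.6 kcal/mol; the exo ortho path, 24.2 kcal/mol.

Next come the transition states themselves, where the reacting atoms form a ring of six atoms on every path. By bond order is meant the Wiberg bond order in the IAO basis, by charge the IAO charge, at B3LYP-D3(BJ)/def2-SVP. The transition state is central in all four paths.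

How far have the two new bonds come? The optimised structure on the first ortho path shows 2.04 Å for C5-C1 and 1.80 Å for C7-O9 at the transition state of the exo ortho path, and at the transition state of the exo ortho path, C7-O9 and C5-C1 are about equally far along. On the meta side the calculation has 1.80 Å for C7-C1 and 2.04 Å for C5-O9 at the transition state of the exo meta path, and at the transition state of the exo meta path, C7-C1 is further along than C5-O9. Back among the ortho paths, the second structure has 1.95 Å for C5-C1 and 1.88 Å for C7-O9 at the transition state of the endo ortho path. Its meta counterpart comes to 1.77 Å for C7-C1 and 2.05 Å for C5-O9 at the transition state of the endo meta path, and at the transition state of the endo meta path, C7-C1 is further along than C5-O9.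

How do the two paths that form C7-C1 compare? The endo meta path is favoured over the exo meta path, of the paths computed. In the calculation, the barrier in electronic energy above the separated molecules at ωB97M-V/def2-TZVP//B3LYP-D3(BJ)/def2-SVP in the gas phase of the endo meta path lies 1.6 kcal/mol below that of the exo meta path.

Each path ends at a product of its own. For these products, in rising order of the reaction energy in electronic energy between the separate, relaxed molecules of the two sides at ωB97M-V/def2-TZVP//B3LYP-D3(BJ)/def2-SVP in the gas phase: the endo ortho path, 1.5 kcal/mol, and the endo meta path, 1.9 kcal/mol, and the exo meta path, 2.2 kcal/mol, and the exo ortho path, 2.2 kcal/mol, about the same.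

That leaves the carbonyl oxygen O9, which ends bonded to C7 on the ortho paths and to C5 on the meta paths. Set side by side, in rising order of the charge on O9 at the transition state: the endo meta path, -0.54 e, and the exo meta path, -0.52 e, about the same; the endo ortho path, -0.46 e, and the exo ortho path, -0.44 e, about the same.

Does the charge on O9 go along with the barrier here?

Among the four paths, in every pair that differs in both, the lower barrier in electronic energy above the separated molecules at ωB97M-V/def2-TZVP//B3LYP-D3(BJ)/def2-SVP in the gas phase goes with the more negative charge on O9 at the transition state; in two further pairs the barrier differs though that charge does not.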